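How far apart do the four ways of closing this one ring lie in barrier?

I start from the partners. `c1ccc([N+:7](=[CH2:8])[O-:3])cc1` carries its phenyl group on N7. C8 is double-bonded to N7, and O3 is the negative end. `O=[N+]([O-])[CH:1]=[CH2:9]` has the nitro group on C1, and C9 is the methylene end.

Two new bonds are needed, one at C8 and one at O3. The alkene offers two carbons, C1 and C9. That is the fork.

One pairing makes C8-C9 and O3-C1: `c1ccc([N+:7](=[CH2:8])[O-:3])cc1.O=[N+]([O-])[CH:1]=[CH2:9]>>O=[N+]([O-])[C@H:1]1[O:3][N:7](c2ccccc2)[CH2:8][CH2:9]1`. The substituted carbon ends up at oxygen, in `O=[N+]([O-])[C@@H:1]1[CH2:9][CH2:8][N:7](c2ccccc2)[O:3]1`. I call this the oxygen pairing. The other pairing makes C8-C1 and O3-C9: `c1ccc([N+:7](=[CH2:8])[O-:3])cc1.O=[N+]([O-])[CH:1]=[CH2:9]>>O=[N+]([O-])[C@@H:1]1[CH2:8][N:7](c2ccccc2)[O:3][CH2:9]1`. The substituted carbon ends up at carbon, in `O=[N+]([O-])[C@H]1CON(c2ccccc2)C1`. I call this the carbon pairing.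

Either way, C8-N7 drops to a single bond, and the alkene bond between C1 and C9 drops to a single bond. Each pairing also goes by two names, endo and exo, with the nitro group as the reference. That makes four paths. In all four, the transition state has a ring of five reacting atoms.

My questions are plain. How long are the forming bonds at each saddle point? How far have they come? What barrier does each path have?

By bond order is meant the Wiberg bond order in the IAO basis, at B3LYP-D3(BJ)/def2-SVP.

I take the paths one at a time, beginning with the oxygen pairing in endo form. The optimised structure has lengths of 2.08 Å for C8-C9 and 2.28 Å for O3-C1 at the transition state of the endo substituted carbon at oxygen path. There, the two forming bonds have made 33% of their change in bond order on average.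

Next, the carbon pairing in exo form. Its saddle point shows lengths of 2.29 Å for C8-C1 and 1.97 Å for O3-C9 at the transition state of the exo substituted carbon at carbon path. There, the two forming bonds have made 35% of their change in bond order on average.

Back to the oxygen pairing, now in exo form. The calculation finds lengths of 2.10 Å for C8-C9 and 2.28 Å for O3-C1 at the transition state of the exo substituted carbon at oxygen path. There, the two forming bonds have made 31% of their change in bond order on average.

Then the carbon pairing in endo form. Its saddle point has lengths of 2.26 Å for C8-C1 and 1.99 Å for O3-C9 at the transition state of the endo substituted carbon at carbon path. There, the two forming bonds have made 35% of their change in bond order on average.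

Now the energies. Unless something else is named, an energy here is an electronic energy at ωB97M-V/def2-TZVP on geometries from B3LYP-D3(BJ)/def2-SVP in the gas phase and a barrier is counted from the separated molecules.

The four computed barriers run, in rising order of the barrier in electronic energy above the separated molecules at ωB97M-V/def2-TZVP//B3LYP-D3(BJ)/def2-SVP in the gas phase: the endo substituted carbon at carbon path, 2.7 kcal/mol, and the exo substituted carbon at carbon path, 2.9 kcal/mol, and the exo substituted carbon at oxygen path, 3.3 kcal/mol, about the same; the endo substituted carbon at oxygen path, 4.8 kcal/mol. The series has a range of 2.1 kcal/mol between the lowest and the highest value of the barrier in electronic energy above the separated molecules at ωB97M-V/def2-TZVP//B3LYP-D3(BJ)/def2-SVP in the gas phase in the series.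

I set the two endo paths side by side: the barrier in electronic energy above the separated molecules at ωB97M-V/def2-TZVP//B3LYP-D3(BJ)/def2-SVP in the gas phase of the endo substituted carbon at oxygen path lies 2.1 kcal/mol above that of the endo substituted carbon at carbon path. The carbon pairing gets its own look: the barrier in electronic energy above the separated molecules at ωB97M-V/def2-TZVP//B3LYP-D3(BJ)/def2-SVP in the gas phase of the exo substituted carbon at carbon path and that of the endo substituted carbon at carbon path lie 0.2 kcal/mol apart, which counts as about the same. I commit to the plain statement here: the endo substituted carbon at carbon path and the exo substituted carbon at carbon path lie too close to name a winner.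

On to the saddle points themselves. How evenly do the two new bonds grow at each one? In rising order of the synchronicity at the transition state: the endo substituted carbon at oxygen path, 0.68, and the exo substituted carbon at oxygen path, 0.69, about the same; the exo substituted carbon at carbon path, 0.85, and the endo substituted carbon at carbon path, 0.86, about the same.

On the oxygen pairing, which new bond has come further? For the exo form, C8-C9 is further along than O3-C1 at the transition state of the exo substituted carbon at oxygen path. For the endo form, C8-C9 is further along than O3-C1 at the transition state of the endo substituted carbon at oxygen path.

Where on the path do the saddle points stand? The transition state is early in all four paths.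

And the products? In rising order of the reaction energy in electronic energy between the separate, relaxed molecules of the two sides at ωB97M-V/def2-TZVP//B3LYP-D3(BJ)/def2-SVP in the gas phase: the endo substituted carbon at oxygen path, -41.9 kcal/mol, and the exo substituted carbon at oxygen path, -41.9 kcal/mol, about the same; the endo substituted carbon at carbon path, -39.4 kcal/mol, and the exo substituted carbon at carbon path, -39.4 kcal/mol, about the same.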